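Start with the reacting atoms in `[CH2:7]=[O+:1][O-:4].Fc1cccc([CH:6]=[CH2:2])c1>>Fc1cccc([C@H:6]2[O:4][O:1][CH2:7][CH2:2]2)c1`. C6 carries the aryl ring, a benzene ring with fluorine meta to the alkene, and C2 at the other end of that double bond is a methylene end. In the other molecule, C7 is a methylene end too, double-bonded to O1. O1 carries a formal positive charge, and O4, the terminal oxygen, carries a formal negative charge. The step drawn here, read from left to right, is a 1,3-dipolar cycloaddition of a carbonyl oxide to an alkene.

Two molecules stand on the left: the carbonyl oxide `[CH2:7]=[O+:1][O-:4]`, a chain of three heavy atoms, and the alkene `[CH2:2]=[CH:6]c1cccc(F)c1`. One molecule stands on the right: `Fc1cccc([C@@H:6]2[CH2:2][CH2:7][O:1][O:4]2)c1`, a five-membered ring made of C6, O4, O1, C7 and C2, with its two oxygens next to each other. Two bonds are new on the product side. C7-C2 forms between the two methylene ends, and O4-C6 forms between the terminal oxygen and the carbon bearing the aryl ring. No bond breaks as drawn. C7-O1 drops to a single bond, and C2-C6 drops to a single bond. O1 and O4 are drawn neutral in the product, with the formal charges gone. C6 is a stereocentre in the product, drawn as one configuration.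

The class is one in which two molecules become one; geometries, harmonic frequencies and energies are all computed at B3LYP-D3(BJ)/def2-SVP in the gas phase; a reaction energy here is the product side's energy less the reactant side's, taken between the separate, relaxed molecules of the two sides. This step has an electronic reaction energy of -65.9 kcal/mol; with zero-point energy it stands at -60.8 kcal/mol: a correction of +5.1 kcal/mol. Zero-point energy is what vibrations hold even at absolute zero; where two molecules join, part of their translation and rotation turns into new vibrations, which add to the product side's zero-point energy. Across all classes, over 22,029 computed steps in which two molecules become one (none larger than 28 non-hydrogen atoms), the correction has a median of +4.5 kcal/mol, and four in five lie between +3.4 kcal/mol and +5.6 kcal/mol; without a class to go by, the estimate is the electronic reaction energy plus 4.5 kcal/mol, give or take 1.1 kcal/mol. That count is mostly of cycloadditions, though, and a whole class of any kind can lie outside its margin. Counting this class alone, 241 steps give a median correction of +5.1 kcal/mol, four in five between +4.5 kcal/mol and +5.5 kcal/mol; this step's own correction lies inside that range. Knowing the class sharpens the estimate: add 5.1 kcal/mol to the electronic reaction energy of a further step to reach the one with zero-point energy, margin 0.6 kcal/mol (how far that range reaches from its median); both margins are on the correction between the two kinds of energy, neither on the level's own error. The coarser rule, worked on this step, gives -61.4 kcal/mol where the calculation has -60.8 kcal/mol: 0.6 kcal/mol apart, inside the coarser rule's margin of 1.1 kcal/mol. The class's rule on this step: -65.9 kcal/mol plus 5.1 kcal/mol gives -60.8 kcal/mol, which is the computed value to the tenth; on this step the class's rule is the closer of the two.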